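`FC(F)(F)[C:6](=[CH2:7])[CH2:4][O:1][C:5]#[N:9]>>FC(F)(F)[C:6]([CH2:7][N:9]=[C:5]=[O:1])=[CH2:4]`

`C[Si](C)(C)[C:6](=[CH2:7])[CH2:4][O:1][C:5]#[N:9]>>C[Si](C)(C)[C:6]([CH2:7][N:9]=[C:5]=[O:1])=[CH2:4]`

The pair shown is made of two reactions of a single class: from left to right as drawn, a [3,3]-sigmatropic rearrangement of an allylic cyanate or thiocyanate to an isocyanate or isothiocyanate each time.

Both reactions share the same reacting atoms: the carbon chain C4, C6, C7 and the unit O1, C5, N9. On the left-hand side of each, the allylic cyanate has a double bond between C6 and C7, a methylene C4 joined to O1, and on that oxygen a cyano group, with C5 triple-bonded to N9. On the right-hand side of each stands an isocyanate: the methylene C7 carries N9, and N9, C5 and O1 form a chain of two double bonds. The right-hand side has a new bond, N9-C7, that the left-hand side lacks. O1-C4 is gone. C5-O1 rises to a double bond, and so does C4-C6. N9-C5 drops to a double bond, and C6-C7 drops to a single bond. The one group that is changed stands on C6: the trifluoromethyl group in the trifluoromethyl member, the trimethylsilyl group in the trimethylsilyl member. It stands there on both sides. C6 is itself an atom whose bonds change, and it is next to C4 and C7, the carbons of the broken bond and of the new one.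

In the solvent model no structure is relaxed again: reactants and products stand as optimised in the gas phase; either member's reaction energy is a difference between the reactant and the product, each at its lowest located minimum: right-hand side less left-hand side; the reaction energies compared are electronic ones, from the single level B3LYP-D3(BJ)/def2-SVP; which member has the lower, that is the more negative, reaction energy is said only for differences above 1.0 kcal/mol.

The reaction energies in the gas phase are -32.5 kcal/mol (the trifluoromethyl member) and -30.0 kcal/mol (the trimethylsilyl member): a difference of 2.5 kcal/mol, and the trifluoromethyl member lies lower.

The trifluoromethyl member's reaction energy in a conductor-like polarizable continuum model of acetonitrile amounts to -28.1 kcal/mol, the trimethylsilyl member's to -26.4 kcal/mol; the two differ by 1.7 kcal/mol, with the trifluoromethyl member the lower.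

Subtracting the trifluoromethyl member's reaction energy from the trimethylsilyl member's gives the energy of a formal exchange: the trimethylsilyl member's reaction forwards, the trifluoromethyl member's backwards.

Between the gas phase and the conductor-like model of acetonitrile the shifts in reaction energy are +4.4 kcal/mol for the trifluoromethyl member, +3.6 kcal/mol for the trimethylsilyl member; that takes the difference from +2.5 kcal/mol to +1.7 kcal/mol: a change of 0.8 kcal/mol.

Within the class (205 counted pairs from 147 reactions), a pair's difference changes by a median of 0.5 kcal/mol, against 2.8 kcal/mol for a reaction energy alone, both as sizes; in eight pairs out of ten the change is 1.0 kcal/mol or less; for the 151 pairs that can be ranked in the gas phase, the ranking in the conductor-like model of acetonitrile is the same in 136, reversed in none and too close to call in 15; that count includes this pair.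

For a pair of the class that was not counted, estimate the difference in the conductor-like model of acetonitrile by the one in the gas phase; eight times out of ten the two lie within 1.0 kcal/mol; of the 151 ranked pairs the ranking survives in 136; for a single reaction energy the median shift is 2.8 kcal/mol, two times the difference's 0.5 kcal/mol or more; what is measured is the change of medium, not the error of the continuum model.

In this pair the difference changes by 0.8 kcal/mol, within the rule's 1.0 kcal/mol; the ranking is the same both times: the trifluoromethyl member lies lower in the gas phase and in the conductor-like model of acetonitrile.

How often such an estimate holds was counted on some computed cases of the class; for further cases it may hold less often.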